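`CC(C)(C)O[C:4]1=[C:1](C)[CH2:7][N:6]=[N:3][CH2:5]1`

I start at the ring atoms. C4 carries a tert-butoxy group through its oxygen. C1 carries a methyl group. C4 and C1 share the ring double bond. C5 is a methylene group next to C4, and C7 is a methylene group next to C1. C5 is bonded to N3, C7 is bonded to N6, and N3 and N6 share a double bond. The ring has six atoms. Here is the step I have to run: `CC(C)(C)O[C:4]1=[C:1](C)[CH2:7][N:6]=[N:3][CH2:5]1>>CC(C)(C)O[C:4]([C:1](C)=[CH2:7])=[CH2:5].[N:3]#[N:6]`.

The step drawn here, read from left to right, is a retro-Diels-Alder loss of dinitrogen from a 3,6-dihydropyridazine to a diene.

Now I read the bond changes off the drawing. Two bonds break: C5-N3 and C7-N6. C5-C4 rises to a double bond. C1-C7 rises to a double bond. C4-C1 drops to a single bond. N6-N3 rises to a triple bond. The carbon chain left over runs C5, C4, C1, C7, with the tert-butoxy group on C4 and the methyl group on C1. Both nitrogens leave as one small molecule.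

Before I look at any number, I take up what a forecaster expected from these structures. The forecaster reasoned that the two carbon-nitrogen bonds would break in a single event. It expected one concerted transition state and no intermediate, which should mean a path in one stage. The forecaster argued that the new nitrogen triple bond would be a large driving force. It concluded that the transition state should be early, with the ring still close to its reactant geometry. The forecaster thought the barrier should be low for a ring fragmentation because the departing fragment would gain a triple bond. It also thought the remaining carbon skeleton would already be set up as a conjugated system.

The sequence of the two breaks took more thought. The ring is unsymmetrically substituted, so the two ends differ. The forecaster pictured the departing nitrogen fragment drawing electron density toward itself. That should leave partial positive character on the carbon fragment. It reasoned that a lead for C7-N6 would spread the charge across C7, C1 and C4, where the oxygen lone pair could donate directly. It reasoned that a lead for C5-N3 would leave the charge on C5 and C1, with the oxygen at the central position where it could help little. The forecaster concluded that C7-N6 should change before C5-N3.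

Now to the calculation. For the energies along this path, barriers are counted from the minimum at the reactant end of the path; unless something else is named they are given in electronic energy, in the gas phase, at B3LYP-D3(BJ)/def2-SVP. For the bonds, bond orders are Wiberg bond orders in the IAO basis.

What I look at first is the length of each carbon-nitrogen bond. 24% into the stretch of the path in which the bonds change, the electronic energy at B3LYP-D3(BJ)/def2-SVP in the gas phase stands at 10.8 kcal/mol above the minimum at the reactant end of the path; C5-N3 is 1.80 Å long (bond order 0.64), C7-N6 is 1.80 Å long (0.64).

Where is the top of the barrier? The transition state lies at 29% of the stretch of the path in which the bonds change. How high is it? The calculation gives a barrier of 11.1 kcal/mol in electronic energy above the minimum at the reactant end of the path at B3LYP-D3(BJ)/def2-SVP in the gas phase. Beside it stands a barrier of 13.9 kcal/mol in electronic energy above the minimum at the reactant end of the path at ωB97M-V/def2-TZVP//B3LYP-D3(BJ)/def2-SVP in the gas phase. On the height, the blind forecast of 27.0 kcal/mol for the barrier in electronic energy above the minimum at the reactant end of the path at B3LYP-D3(BJ)/def2-SVP in the gas phase was 15.9 kcal/mol too high. The position of the saddle point: the blind forecast that the transition state would be early holds: judged by how far the bond changes have come, the transition state is early.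

I turn to the two breaking bonds at that saddle point. At the transition state, C7-N6 and C5-N3 are about equally far along. Further on, C5-N3 reaches half of its change at 35% of the stretch of the path in which the bonds change; C7-N6 reaches half of its change at 35% of that stretch. As for the sequence, the blind forecast that C7-N6 would change before C5-N3 along the path does not hold: along the path C7-N6 and C5-N3 change together.

How many stages does the path have? The forecast that the path would run in one stage holds: the path runs in one stage.

Next I look at the same two carbon-nitrogen bonds on the far side of the barrier. 76% into the stretch of the path in which the bonds change, the electronic energy at B3LYP-D3(BJ)/def2-SVP in the gas phase stands at 11.1 kcal/mol below the minimum at the reactant end of the path; C5-N3 is 2.32 Å long (bond order 0.11), C7-N6 is 2.33 Å long (0.10). The point at 76% of that stretch is not the path's end: its energy stands 19.6 kcal/mol above the minimum at the product end of the path. The calculation puts the whole step at a reaction energy of -30.7 kcal/mol in electronic energy between the minima at the two ends of the path at B3LYP-D3(BJ)/def2-SVP in the gas phase. With the geometries unchanged, a better level, ωB97M-V/def2-TZVP, gives this step a reaction energy of -35.8 kcal/mol.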